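`c1ccc([C:12]2=[CH:1][CH:2]=[CH:11][CH2:7][CH2:5]2)nc1.[CH:8]#[CH:10]`

Notes to self, reread before group meeting. Four bonds to track: H7-C8 and H5-C10 have to form, H7-C7 and C5-H5 have to break. The step as drawn: `c1ccc([C:12]2=[CH:1][CH:2]=[CH:11][CH2:7][CH2:5]2)nc1.[CH:8]#[CH:10]>>c1ccc(-[c:12]2[cH:5][cH:7][cH:11][cH:2][cH:1]2)nc1.[CH2:8]=[CH2:10]`. As drawn, from left to right, this step is a transfer of two hydrogens from a cyclohexadiene to an alkyne, drawn as one step.

Reading the left side: `[CH:2]1=[CH:11][CH2:7][CH2:5][C:12](c2ccccn2)=[CH:1]1` is a six-membered ring of C12, C1, C2, C11, C7 and C5. C12 carries the pyridine ring and is double-bonded to C1, C2 is double-bonded to C11, and C7 and C5 are the two neighbouring saturated carbons, with C5 bonded to C12. Each of those two carbons holds one of the hydrogens that move: H7 on C7, H5 on C5. The partner `[CH:8]#[CH:10]` has just two carbons, C8 and C10, joined by a triple bond. H7 ends up on C8 and the former H5 on C10, so both moving hydrogens land on the one alkyne, one per carbon. On the right stand `[cH:11]1[cH:7][cH:5][c:12](-c2ccccn2)[cH:1][cH:2]1`, where the same six ring atoms make a benzene ring that still bears the pyridine ring on C12, and `[CH2:8]=[CH2:10]`, where C8 and C10 are joined by a double bond. Only hydrogens travel between the two molecules: as drawn, no carbon-carbon bond forms or breaks, and the ring stays six-membered.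

What the drawing leaves open is the height of the climb and the timing of the four changes. Conventions for what comes next: unless the sentence names something else, read every energy as electronic energy at B3LYP-D3(BJ)/def2-SVP in the gas phase and every barrier as measured from the complex of the two partners. Also, bond orders are Wiberg bond orders in the IAO basis.

Start with the contacts H7-C8 and H5-C10 on the climb: at 6% of the stretch of the path in which the bonds change, the electronic energy at B3LYP-D3(BJ)/def2-SVP in the gas phase is 15.2 kcal/mol above the complex of the two partners, with H7-C8 at 1.90 Å (bond order 0.06), H5-C10 at 1.88 Å (0.05), H7-C7 at 1.11 Å (0.87), C5-H5 at 1.10 Å (0.87).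

Where does the transition state for moving H7 and H5 lie? The transition state lies at 49% of the stretch of the path in which the bonds change. Carrying H7 and H5 to that saddle point takes a barrier of 27.9 kcal/mol at B3LYP-D3(BJ)/def2-SVP in the gas phase, in electronic energy, above the complex of the two partners. Beside it, for the same transfer of H7 and H5, stands a barrier of 37.0 kcal/mol at ωB97M-V/def2-TZVP//B3LYP-D3(BJ)/def2-SVP in the gas phase, in electronic energy, above the complex of the two partners.

How far have H7-C8, H5-C10, H7-C7 and C5-H5 come by the saddle point? H7-C8, H5-C10, H7-C7 and C5-H5 are about equally far along at the transition state. Judged by how far the bond changes have come at the transition state, 34% on average (under 40% early, over 60% late), the transition state is early; the per cent of the stretch says where it lies on the way, which is another measure.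

Do the four bonds change together or one after the other? Along the path H7-C8 and H5-C10 change together, and along the path H7-C7 and C5-H5 change together. The path has a single stage.

Now watch H7-C7 and C5-H5 on the far side of the saddle point: at 97% of the stretch of the path in which the bonds change, the electronic energy at B3LYP-D3(BJ)/def2-SVP in the gas phase is 28.8 kcal/mol below the complex of the two partners, with H7-C8 at 1.09 Å (bond order 0.90), H5-C10 at 1.08 Å (0.89), H7-C7 at 1.85 Å (0.05), C5-H5 at 1.81 Å (0.06). At 97% of that stretch the path is not yet at its end: the energy there lies 23.5 kcal/mol above the minimum at the product end of the path. The step comes with a -52.3 kcal/mol reaction energy at B3LYP-D3(BJ)/def2-SVP in the gas phase, in electronic energy, between the minima at the two ends of the path.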